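`CN1[CH2:9][CH:7]=[C:1](C[Si](C)(C)C)[CH2:3]1`

H9-H3 has to form, while H9-C9 and C3-H3 have to break, in this reaction: `CN1[CH2:9][CH:7]=[C:1](C[Si](C)(C)C)[CH2:3]1>>Cn1[cH:9][cH:7][c:1](C[Si](C)(C)C)[cH:3]1.[H][H]`. As drawn, from left to right, this step is a loss of dihydrogen from a five-membered ring (a 1,4-elimination across the ring). The reactant `CN1[CH2:9][CH:7]=[C:1](C[Si](C)(C)C)[CH2:3]1` is an uncharged ring of one nitrogen and four carbons. Going round from the nitrogen, the ring atoms are C9, C7, C1 and C3, and C3 closes back onto the nitrogen. The nitrogen carries a methyl group and no hydrogen. C9 and C3 are the two ring carbons bonded to that nitrogen. Each is a methylene carbon with two hydrogens: H9 is one of the pair on C9, and H3 is one of the pair on C3. C7-C1 is the one double bond of the ring. C7 bears a single hydrogen. C1 bears none; its substituent is a trimethylsilylmethyl group, a methylene carbon joined to a silicon with three methyl groups. C9 and C3 are not bonded to each other: the nitrogen links them on one side of the ring, and C7 and C1 link them on the other. Two bonds break, H9-C9 and C3-H3, and one forms, H9-H3, which gives the dihydrogen molecule. In the ring, C7-C1 drops to a single bond, while C9-C7 and C1-C3 each rise to a double bond. No bond at the silicon or at the nitrogen methyl group changes. What is new in `Cn1[cH:9][cH:7][c:1](C[Si](C)(C)C)[cH:3]1` is a pyrrole ring with two double bonds, in which C9 and C3 each bear one hydrogen. Counted from the reactant at its lowest located minimum; in this class one molecule passes through the saddle point; all at B3LYP-D3(BJ)/def2-SVP in the gas phase, the geometries and harmonic frequencies too. The energy that vibrations keep at absolute zero, the zero-point energy, differs between starting point and saddle point: that difference is added. In electronic energy 45.5 kcal/mol, with zero-point energy 40.8 kcal/mol: this reaction's correction comes to -4.7 kcal/mol. 159 reactions of the class are counted: their median correction is -4.6 kcal/mol, and four of five run from -5.1 kcal/mol to -4.5 kcal/mol. Taking 4.6 kcal/mol off the electronic barrier of each of these reactions gave the one with zero-point energy to within 0.5 kcal/mol in at least four cases in five: the margin to keep. Here: 40.9 kcal/mol with the median correction, 40.8 kcal/mol by the calculation: 0.1 kcal/mol apart, inside the margin.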